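How high is the barrier that a substituted cyclohexane ring has to cross when it starts to move? We put the molecule on the board: `[CH2:5]([C@@H:8]1[CH2:1][CH2:3][C@@H:2]([CH2:4]NC(N(C)C)=O)[CH2:6][CH2:7]1)N1CCN(CC1)c1c(c(Cl)ccc1)Cl`. The neural network potential OrbMol v2 produced the geometries and energies. Every bond stays intact along the way, and one drawing serves for start and end; all the action lies in the ring atoms C2-C6-C7-C8-C1-C3. The step is a cyclohexane ring passing out of its chair. Two arms hang on this ring, at positions across from each other. On C2 sits the methylene C4, which carries the nitrogen of a dimethylurea; on C8 sits the methylene C5, which leads into a piperazine ring whose far nitrogen bears a dichlorophenyl group. Between C2 and C8 run two bridges, C3-C1 on one side and C6-C7 on the other, and these methylene pairs are what swing. Both arms ride along while the ring folds, and the drawing fixes the configuration at C2 and C8 yet leaves the ring's shape open. We ask three things on the board. Where do C4 and C5 point in the chair? Which form does the ring reach? How far does the pucker deepen along the way? In the chair, C4 on C2 is equatorial and C5 on C8 is equatorial. The ring begins as a chair and finishes as a twist-boat. The ring's puckering amplitude moves from 0.57 Å through 0.61 Å at the saddle point to 0.77 Å. The potential imitates ωB97M-V/def2-TZVPD. Now we turn from the geometry to the energy column on the board. Numbers mean gas-phase electronic energy, counted from the starting form. The climb out of the chair passes a saddle point 7.4 kcal/mol above the start. The path was traced from one starting conformer. Where does the path settle beyond the crest? The second minimum sits 1.0 kcal/mol above the first. We write down a barrier of 6.4 kcal/mol for the way back beside it. This is the first leg of a ring inversion; the way on to the other chair was not computed.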